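In `CC(=O)O[C:6]1=[C:5](Cl)[C:3](=[O:4])[C:8](=[O:7])[O:2]1>>CC(=O)O[C:6]([C:5](Cl)=[C:3]=[O:4])=[O:2].[C-:8]#[O+:7]`, the bonds that have to be broken are O2-C8 and C8-C3, and no pair of atoms that starts apart ends up bonded. As drawn, from left to right, this step is a loss of carbon monoxide from a furan-2,3-dione to an alpha-oxoketene. The reactant `CC(=O)O[C:6]1=[C:5](Cl)[C:3](=[O:4])[C:8](=[O:7])[O:2]1` is a five-membered ring of O2, C6, C5, C3 and C8. C6 bears the acetoxy group and is joined by a double bond to C5, which bears the chlorine. C8 carries O7 as a carbonyl oxygen and stands between the ring oxygen O2 and C3, a ketone carbon carrying O4. Both broken bonds end at C8, which leaves the ring with O7 as carbon monoxide `[C-:8]#[O+:7]`, drawn with a triple bond, a formal negative charge on C8 and a formal positive charge on O7. O2-C6 rises to a double bond, C5-C6 drops to a single bond, and C3-C5 rises to a double bond. In the open-chain product `CC(=O)O[C:6](=[O:2])[C:5](Cl)=[C:3]=[O:4]`, C5 stands between the carbonyl carbon C6 and the ketene carbon C3, with O4 terminal on C3. Barriers are told in electronic energy, at B3LYP-D3(BJ)/def2-SVP; nothing was optimised in a solvent model: the gas-phase geometries are kept, and the energy in such a model is computed on them as they are; each barrier stands above the reactant at its lowest located minimum. This step's barrier stands at 22.8 kcal/mol in the gas phase and at 24.8 kcal/mol in a conductor-like polarizable continuum model of acetonitrile, a shift of +2.0 kcal/mol with the change of medium. Among the steps counted for the class, 368 in all, a median shift of +3.1 kcal/mol is found, and a span of +1.8 kcal/mol to +3.7 kcal/mol for eight of ten; this step is one of the counted; it lies within that span. Turning to a further step of this class, its barrier in the gas phase plus 3.1 kcal/mol stands for the one in the conductor-like model of acetonitrile, the margin being 1.3 kcal/mol, the span's greatest distance from the median; that margin is on the change of medium alone. Taking this step as the case, 22.8 kcal/mol plus 3.1 kcal/mol is 25.9 kcal/mol, while the conductor-like model of acetonitrile gives 24.8 kcal/mol; the gap, 1.1 kcal/mol, lies inside the margin; without the 3.1 kcal/mol of the rule the gap is 2.0 kcal/mol.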